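Look first at what sits on the atoms that must react. The molecule `[CH2:3]=[N+:8]=[N-:1]` is diazomethane: a methylene carbon, C3, bound to the central nitrogen N8, which is bound in turn to the terminal nitrogen N1. Apart from the two hydrogens on C3, neither end carries anything. Its partner, `COC(=O)O[C:5]1=[CH:4]CCCC1`, has a double bond inside a six-membered ring, between C4 and C5. C5 carries the oxygen of the methoxycarbonyloxy group and one ring carbon, while C4 carries a hydrogen and one ring carbon. The two ends of the diazomethane are unlike, and so are the two carbons of the double bond.

How many ways can they meet, then? Two, and each has to be written out before anything can be asked of it. One path, `[CH2:3]=[N+:8]=[N-:1].COC(=O)O[C:5]1=[CH:4]CCCC1>>COC(=O)O[C@:5]12CCCC[C@H:4]1[N:1]=[N:8][CH2:3]2`, forms C3-C5 and N1-C4. This is the methoxycarbonyloxy-bearing carbon at carbon path: the oxygen-bearing C5 ends up joined to the carbon of the diazomethane. The other path, `[CH2:3]=[N+:8]=[N-:1].COC(=O)O[C:5]1=[CH:4]CCCC1>>COC(=O)O[C@@:5]12CCCC[C@@H:4]1[CH2:3][N:8]=[N:1]2`, forms C3-C4 and N1-C5. This is the methoxycarbonyloxy-bearing carbon at nitrogen path: C5 ends up joined to N1. On both, the bond between C4 and C5 drops to a single bond, and C3-N8 drops to a single bond. Each product holds a five-membered ring of C3, N8, N1, C4 and C5, sharing an edge with the six-membered ring. At the transition state of either path, the reacting atoms form a ring of five atoms. The paths differ only in which end goes to which carbon, and the drawing alone cannot say what that difference is worth.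

A forecast can still be made from the structures. The forecaster reasoned that C3 would act as the nucleophilic end of the dipole. It reasoned that N1 would be the slimmer end. The forecaster argued that C3 should reach the open carbon C4 with free access. It thought that the carbonate oxygen could stabilise partial positive character at C5. The forecaster mistakenly judged that C3 on C5 would be electronically mismatched, though a nucleophilic C3 and a partly positive C5 are matched in polarity. The forecaster expected that the path joining C5 to nitrogen would have the lower barrier.

Energies are given in electronic energy at ωB97M-V/def2-TZVP//B3LYP-D3(BJ)/def2-SVP in the gas phase and a barrier is counted from the separated molecules, unless something else is named. On the two barriers: the blind forecast that the methoxycarbonyloxy-bearing carbon at nitrogen path would have the lower barrier does not hold: the barrier in electronic energy above the separated molecules at ωB97M-V/def2-TZVP//B3LYP-D3(BJ)/def2-SVP in the gas phase on the methoxycarbonyloxy-bearing carbon at carbon path, 20.0 kcal/mol, and that on the methoxycarbonyloxy-bearing carbon at nitrogen path, 19.7 kcal/mol, are about the same.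

How much can be built on a difference of that size? The barrier in electronic energy above the separated molecules at ωB97M-V/def2-TZVP//B3LYP-D3(BJ)/def2-SVP in the gas phase of the methoxycarbonyloxy-bearing carbon at nitrogen path and that of the methoxycarbonyloxy-bearing carbon at carbon path lie 0.3 kcal/mol apart, which counts as about the same. May either path be named ahead of the other? The methoxycarbonyloxy-bearing carbon at nitrogen path and the methoxycarbonyloxy-bearing carbon at carbon path lie too close to name a winner.

The energies alone stop here, and the two saddle points themselves still have to be inspected. A measure is wanted for the bonds, and the bond orders are of Wiberg's kind, in the IAO basis, at B3LYP-D3(BJ)/def2-SVP. Where on its path does each saddle point stand? The transition state is early in both paths.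

Next, how far has each new bond come? A share of this kind compares a bond at the saddle point with the same bond in the product. Take the path that joins C5 to carbon: C3-C5 has covered 37% of the way to its product bond order at the transition state of the methoxycarbonyloxy-bearing carbon at carbon path, and N1-C4 has covered 31% of the way to its product bond order. The same question goes to the path that joins C5 to nitrogen: C3-C4 has covered 38% of the way to its product bond order at the transition state of the methoxycarbonyloxy-bearing carbon at nitrogen path, and N1-C5 has covered 29% of the way to its product bond order.

Do the two saddle points differ in character once these four shares are laid out? Set side by side, the two paths are about the same in the mean share of their change in bond order that the two forming bonds have made and the synchronicity, all at the transition state.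

What of the far end of each path, the two products? The reaction energy in electronic energy between the separate, relaxed molecules of the two sides at ωB97M-V/def2-TZVP//B3LYP-D3(BJ)/def2-SVP in the gas phase on the methoxycarbonyloxy-bearing carbon at carbon path, -38.7 kcal/mol, and that on the methoxycarbonyloxy-bearing carbon at nitrogen path, -38.4 kcal/mol, are about the same.

One last check remains for a sceptic: the same two barriers on the level used for the geometries. The barrier in electronic energy above the separated molecules at B3LYP-D3(BJ)/def2-SVP in the gas phase on the methoxycarbonyloxy-bearing carbon at carbon path, 16.4 kcal/mol, is higher than that on the methoxycarbonyloxy-bearing carbon at nitrogen path, 15.2 kcal/mol.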